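`C/[N:9]=[CH:2]/[O:4][C:1](=O)c1ccccc1Cl>>C[N:9]([CH:2]=[O:4])[C:1](=O)c1ccccc1Cl`

`C/[N:9]=[CH:2]/[O:4][CH:1]=O>>C[N:9]([CH:2]=[O:4])[CH:1]=O`

The two reactions shown share their class: either one, taken from left to right as drawn, is a Mumm rearrangement.

One group is all that separates the two reactions: C1 carries a 2-chlorophenyl ring in the 2-chlorophenyl member and a hydrogen atom in the hydrogen member. On the left-hand side of each reaction stands one molecule, whose reacting part is an open chain. Its carbonyl carbon C1 is tied through the oxygen O4 to C2, and C2 is joined by a double bond to N9, which bears a methyl group. On the right-hand side stands one molecule again, an isomer of the left-hand one, in which N9 is bonded to the methyl carbon, to C2 and to C1, and C2 and C1 are both carbonyl carbons. In both members the N9-C1 bond is new on the right-hand side, and the O4-C1 bond is gone. C2-O4 rises to a double bond, and C2-N9 drops to a single bond. The changed group stands directly on C1, an atom whose bonds change. On the left-hand side the group and O4 share C1; on the right-hand side the group and N9 share it. In the 2-chlorophenyl member the chlorine lies further off, on the ring carbon next to the one attached to C1.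

Reaction energies are ranked with their signs, the more negative being the lower, and not ranked at 1.0 kcal/mol or less apart; what is compared throughout is the electronic reaction energy at B3LYP-D3(BJ)/def2-SVP; structures are not part of the comparison: reactants and products are the gas-phase ones in both media; both reaction energies are defined alike: the difference between the reactant and the product, each at its lowest located minimum, with the left-hand side subtracted. Taken in the gas phase, the reaction energy is -20.7 kcal/mol in the 2-chlorophenyl member's case and -23.0 kcal/mol in the hydrogen member's; the hydrogen member's reaction energy is the lower of the two, by 2.3 kcal/mol. The 2-chlorophenyl member has a reaction energy of -21.1 kcal/mol in a conductor-like polarizable continuum model of toluene, the hydrogen member one of -24.0 kcal/mol; the two differ by 2.9 kcal/mol, with the hydrogen member the lower. Subtracting the 2-chlorophenyl member's reaction energy from the hydrogen member's gives the energy of a formal exchange: the hydrogen member's reaction forwards, the 2-chlorophenyl member's backwards. From the gas phase to the conductor-like model of toluene, -0.4 kcal/mol is the shift of the 2-chlorophenyl member's reaction energy and -1.0 kcal/mol that of the hydrogen member's; the difference between the two changes by 0.6 kcal/mol, from -2.3 kcal/mol to -2.9 kcal/mol. Within the class (136 counted pairs from 109 reactions), one reaction energy shifts by 0.5 kcal/mol and a pair's difference by 0.3 kcal/mol (median sizes); in eight pairs out of ten the difference changes by 0.6 kcal/mol at most; of 96 pairs with a lower member in the gas phase, that member is still the lower in the conductor-like model of toluene in 93, the other one in none, and the call is too close in 3; this pair is part of that count. On a further pair from this class, no correction is applied: the difference in the gas phase is taken over in the conductor-like model of toluene, and eight times out of ten that misses by 0.6 kcal/mol or less; in 93 of the 96 ranked pairs the lower member stays the same; for a single reaction energy the median shift is 0.5 kcal/mol, above the difference's 0.3 kcal/mol yet under two times that; the 0.6 kcal/mol reflects how the differences scatter, not how accurate the continuum model is. The rule, applied to this pair, misses by 0.6 kcal/mol, within the 0.6 kcal/mol allowed; the ranking is the same both times: the hydrogen member lies lower in the gas phase and in the conductor-like model of toluene.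

How often such an estimate holds was counted on some computed cases of the class; for further cases it may hold less often.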